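In `N[C:3](N)=[N:4][CH2:1]N` the carbon C1 carries an amino group, the hydrogen H1 and the nitrogen N4. N4 is joined by a double bond to C3, and C3 bears two further amino groups. The partner `[CH2:6]=[CH2:2]` is an unsubstituted alkene whose two methylene ends are C2 and C6. The product `N[C:3](N)(/[N:4]=[CH:1]\N)[CH2:2][CH3:6]` tells which bonds have to change. C3-C2 forms and C6-H1 forms, so that an ethyl group now stands on C3. C1-H1 breaks. C1-N4 rises to a double bond, C3-N4 drops to a single bond, and C2-C6 drops to a single bond. The atoms C1, N4, C3, C2, C6 and H1 are linked in a closed chain by these six bonds, and at the saddle point the reacting atoms form a ring of six atoms. The hydrogen passes from one carbon to another while a carbon-carbon bond is made at the other end of the alkene.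

How high is the barrier of such a step, and how does its value depend on the level at which it is evaluated? The saddle point and the minima on both sides were optimised at B3LYP-D3(BJ)/def2-SVP in the gas phase; every other level enters as a single point on those structures. As for the convention, what follows is electronic energy at B3LYP-D3(BJ)/def2-SVP in the gas phase wherever nothing else is named, with each barrier counted from the separated molecules. At the geometry's own level the calculation finds a barrier of 36.3 kcal/mol in electronic energy above the separated molecules at B3LYP-D3(BJ)/def2-SVP in the gas phase. What does the dispersion term contribute to this value? With the term left out, the result is a barrier of 42.9 kcal/mol in electronic energy above the separated molecules at B3LYP/def2-SVP//B3LYP-D3(BJ)/def2-SVP in the gas phase. Accordingly, at B3LYP-D3(BJ)/def2-SVP, in electronic energy, the D3(BJ) dispersion term lowers the barrier, counted from the separated molecules, by 6.6 kcal/mol. Next in the series stands a level with a different name in both parts, which yields a barrier of 44.2 kcal/mol in electronic energy above the separated molecules at M06-2X/def2-TZVP//B3LYP-D3(BJ)/def2-SVP in the gas phase. In the comparison, set against B3LYP-D3(BJ)/def2-SVP, M06-2X/def2-TZVP//B3LYP-D3(BJ)/def2-SVP raises the barrier, counted from the separated molecules, by 7.8 kcal/mol, both in electronic energy in the gas phase. The remaining level returns a barrier of 45.8 kcal/mol in electronic energy above the separated molecules at ωB97M-V/def2-TZVP//B3LYP-D3(BJ)/def2-SVP in the gas phase. For this saddle point, set against B3LYP-D3(BJ)/def2-SVP, ωB97M-V/def2-TZVP//B3LYP-D3(BJ)/def2-SVP raises the barrier, counted from the separated molecules, by 9.4 kcal/mol, both in electronic energy in the gas phase.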